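Take the reaction as drawn, `[c:5]1([C@H](NC(C)=O)c2ccc(OC)cc2)[c:6]([O-:9])c(cc(cc1)C(C)C)=O.C([CH2:3][Br:1])=C>>[C@H]([c:5]1ccc(C(C)C)cc([c:6]1[O:9][CH2:3]C=C)=O)(c1ccc(cc1)OC)NC(=O)C.[Br-:1]`, and read off the bonds: O9-C3 has to form and C3-Br1 has to break. The step is a displacement of halide from an alkyl halide by an aryloxide. What sits around the reacting atoms? In the allyl bromide, C3 is a methylene carbon that bears Br1 on one side and a vinyl group on the other. The substrate has a seven-membered ring with a ring carbonyl group and an isopropyl group. Its formal negative charge is on O9, which is bonded to C6. One neighbour of C6 is the carbonyl carbon. The other is C5, and C5 carries a stereocentre with an acetamide nitrogen and a methoxyphenyl ring.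

That leaves you with some open questions. How long are the two reacting bonds at the saddle point? What are their bond orders there? Which partner gives up charge? How large is the barrier?

Look at the bond to Br1. In the reactant, the computation yields a C3-Br1 distance of 1.98 Å at the reactant end of the path. The saddle point shows lengths of 1.93 Å for O9-C3 and 2.63 Å for C3-Br1 at the saddle, and the product has an O9-C3 length of 1.44 Å at the product end of the path. What angle do the three atoms make at C3? The optimised structure has an angle O9-C3-Br1 of 171° at the saddle point.

Now you need a definition. The charges and the Wiberg bond orders come from GFN2-xTB. For the two reacting bonds, the transition state has an O9-C3 bond order of 0.39 in the transition structure and a C3-Br1 bond order of 0.35. What about the bonds around C6 in the substrate? There you find a C6-O9 bond order of 1.33 and a C5-C6 bond order of 1.37.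

And which partner gives up charge? The substrate has given up charge at the saddle point, and the allyl bromide has taken up charge at the saddle point.

How high, then, is the barrier? Both energies and geometries stem from a neural network potential named OrbMol v2. Gas-phase electronic energy is meant, measured from the complex of both partners, where nothing else is named. For this step the calculation comes to a barrier of 19.6 kcal/mol. The path was traced from one starting conformer. The potential aims to copy ωB97M-V in def2-TZVPD.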